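`COC(=O)[C:6](C#N)=[N+:9]=[N-:8].COC(=O)O[CH:2]=[CH2:3]`

How high is the barrier of this step, and which number does "the barrier" stand for? C6 of the diazo compound `COC(=O)[C:6](C#N)=[N+:9]=[N-:8]` carries an ester group and a cyano group and is bonded to N9, with N8 at the end of the chain; C2 of the alkene `COC(=O)O[CH:2]=[CH2:3]` carries the oxygen of a carbonate group, and C3 is a methylene end. The step as drawn is `COC(=O)[C:6](C#N)=[N+:9]=[N-:8].COC(=O)O[CH:2]=[CH2:3]>>COC(=O)O[C@@H:2]1[N:8]=[N:9][C@@:6](C#N)(C(=O)OC)[CH2:3]1`. Two bonds form, C6-C3 and N8-C2, and C6-N9 and C3-C2 each drop to a single bond. The ring of the product holds five atoms: C2, N8, N9, C6 and C3. The step drawn here, read from left to right, is a 1,3-dipolar cycloaddition of a diazo compound to an alkene.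

The forecaster reasoned that the ester and cyano groups would pull electron density out of the dipole. The oxygen on C2 should raise the donating orbital of the alkene and put its largest coefficient on C3. The forecaster judged that a quaternary C6 and the carbonate on C2 would add some cost. The forecaster concluded that the electronic matching would dominate and would keep the barrier down. The forecaster reasoned that turning two pi bonds into two sigma bonds should release energy. It thought that the stabilised diazo compound and the quaternary carbon of the product would moderate the gain.

For the numbers, here the level is ωB97M-V/def2-TZVP//B3LYP-D3(BJ)/def2-SVP in the gas phase, energies are told in electronic energy and a barrier is measured from the separated molecules, save where something else is named. The step has a 23.4 kcal/mol barrier above the separated molecules, in electronic energy at ωB97M-V/def2-TZVP//B3LYP-D3(BJ)/def2-SVP in the gas phase. The blind forecast of 14.0 kcal/mol for the barrier in electronic energy above the separated molecules at ωB97M-V/def2-TZVP//B3LYP-D3(BJ)/def2-SVP in the gas phase proved 9.4 kcal/mol too low.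

Next comes the kind of energy. Zero-point energy brings a 24.5 kcal/mol barrier above the separated molecules, in electronic energy with zero-point energy at ωB97M-V/def2-TZVP//B3LYP-D3(BJ)/def2-SVP in the gas phase. Enthalpy brings a 23.9 kcal/mol barrier above the separated molecules, in enthalpy at ωB97M-V/def2-TZVP//B3LYP-D3(BJ)/def2-SVP in the gas phase. The harmonic treatment of free energy brings a 38.0 kcal/mol barrier above the separated molecules, in free energy (harmonic, 1 atm) at ωB97M-V/def2-TZVP//B3LYP-D3(BJ)/def2-SVP in the gas phase. The treatment of low modes after Grimme gives each vibration an entropy between that of a harmonic oscillator and that of a free rotor, the closer to the rotor the softer the vibration, while zero-point energy and enthalpy stay harmonic. With it the calculation arrives at a 39.0 kcal/mol barrier above the separated molecules, in free energy (low modes after Grimme, 1 atm) at ωB97M-V/def2-TZVP//B3LYP-D3(BJ)/def2-SVP in the gas phase. The standard state is the remaining choice: the harmonic treatment has a 36.1 kcal/mol barrier above the separated molecules, in free energy (harmonic, 1 M) at ωB97M-V/def2-TZVP//B3LYP-D3(BJ)/def2-SVP in the gas phase, and the treatment after Grimme has a 37.1 kcal/mol barrier above the separated molecules, in free energy (low modes after Grimme, 1 M) at ωB97M-V/def2-TZVP//B3LYP-D3(BJ)/def2-SVP in the gas phase.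

The count can also begin at the complex of the two partners. From that zero the step has a 26.1 kcal/mol barrier above the complex of the two partners, in electronic energy at ωB97M-V/def2-TZVP//B3LYP-D3(BJ)/def2-SVP in the gas phase. The same zero brings a 30.2 kcal/mol barrier above the complex of the two partners, in free energy (harmonic, 1 atm) at ωB97M-V/def2-TZVP//B3LYP-D3(BJ)/def2-SVP in the gas phase. With the low modes after Grimme the step shows a 28.6 kcal/mol barrier above the complex of the two partners, in free energy (low modes after Grimme, 1 atm) at ωB97M-V/def2-TZVP//B3LYP-D3(BJ)/def2-SVP in the gas phase.

Where the step leads comes at the end. The step has a reaction energy of -29.4 kcal/mol between the separate, relaxed molecules of the two sides, in electronic energy at ωB97M-V/def2-TZVP//B3LYP-D3(BJ)/def2-SVP in the gas phase. The blind forecast of -28.0 kcal/mol for the reaction energy in electronic energy between the separate, relaxed molecules of the two sides at ωB97M-V/def2-TZVP//B3LYP-D3(BJ)/def2-SVP in the gas phase proved 1.4 kcal/mol too high, which counts as a hit. The path has a reaction energy of -25.8 kcal/mol between the minima at the two ends of the path, in electronic energy at ωB97M-V/def2-TZVP//B3LYP-D3(BJ)/def2-SVP in the gas phase. The same path also has a reaction energy of -17.8 kcal/mol between the minima at the two ends of the path, in electronic energy at B3LYP-D3(BJ)/def2-SVP in the gas phase.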